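`C[CH2:6][OH:8].COC[C:5](COC)=[O:2]`

Two ketones differ in one group: the group on C5 is methoxymethyl in `COCC(=O)COC` and 4-bromophenyl in `COCC(=O)c1ccc(Br)cc1`. Ethanol, `CCO`, is the partner of both, and the step as drawn for the methoxymethyl member is `C[CH2:6][OH:8].COC[C:5](COC)=[O:2]>>C[CH:6]=[O:8].COC[CH:5](COC)[OH:2]`. Read from the labels, H6 passes from C6 to C5 and H8 passes from O8 to O2 in the same step: H6-C5 and H8-O2 form, while H6-C6 and O8-H8 break. C5-O2 drops to a single bond and C6-O8 rises to a double bond. The varied group stands directly on C5, an atom that acquires a new bond, and one bond away from O2, the atom that receives H8. C6 and O8, the atoms that give up the two hydrogens, belong to ethanol.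

What does exchanging the group do to the height of the barrier? Where do H6 and H8 stand in the two saddle points? Where does the step end?

Energies come with one convention: unless the sentence names something else, read every energy as electronic energy at ωB97M-V/def2-TZVP on geometries from B3LYP-D3(BJ)/def2-SVP in the gas phase and every barrier as measured from the separated molecules. On the barrier itself, from the 4-bromophenyl member to the methoxymethyl member the barrier in electronic energy above the separated molecules at ωB97M-V/def2-TZVP//B3LYP-D3(BJ)/def2-SVP in the gas phase goes down by 2.8 kcal/mol, from 29.7 kcal/mol to 26.9 kcal/mol.

At the saddle points, charges and the progress of each bond enter, and the bond orders are of Wiberg's kind, in the IAO basis and the charges are IAO charges, at B3LYP-D3(BJ)/def2-SVP. C5 carries the varied group. The bond to examine at this atom is H6-C5, with H6-C6 on the other side of the same hydrogen. For these two bonds and for the reacting atoms, the two members are about the same in the H6-C5 distance, the H6-C6 distance, the charge on H6, the charge on C6, the charge on O8, the charge on H8, the charge on C5 and the charge on O2, all at the transition state. The group also stands one bond from O2, and H8 comes into view there: H8-O2 at the transition state of the 4-bromophenyl member, 1.16 Å, is shorter than that bond at the transition state of the methoxymethyl member, 1.21 Å. On the ethanol side of the same hydrogen, O8-H8 at the transition state of the 4-bromophenyl member, 1.22 Å, is longer than that bond at the transition state of the methoxymethyl member, 1.18 Å.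

How evenly do the bonds change within each member? Around H8, H8-O2 and O8-H8 are about equally far along at the transition state of the 4-bromophenyl member, and around H6, H6-C6 and H6-C5 are about equally far along at the transition state of the 4-bromophenyl member. For the other ketone, H6-C5, H8-O2, H6-C6 and O8-H8 are about equally far along at the transition state of the methoxymethyl member. Along the path as a whole, the transition state is central in both members.

Each path ends at an alcohol, `COCC(O)COC` for the methoxymethyl member and `COC[C@@H](O)c1ccc(Br)cc1` for the 4-bromophenyl member, with `CC=O` beside it. On the energy of that end point, the reaction energy in electronic energy between the separate, relaxed molecules of the two sides at ωB97M-V/def2-TZVP//B3LYP-D3(BJ)/def2-SVP in the gas phase for the methoxymethyl member, -3.1 kcal/mol, is lower than that for the 4-bromophenyl member, -0.3 kcal/mol. Read once more on the geometries themselves, the barrier in electronic energy above the separated molecules at B3LYP-D3(BJ)/def2-SVP in the gas phase for the 4-bromophenyl member, 21.6 kcal/mol, is higher than that for the methoxymethyl member, 17.5 kcal/mol.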